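The diene `CO/[CH:5]=[CH:4]/[CH:9]=[CH2:6]` carries a methoxy group on C5, one of its two ends, and its other end, C6, is a bare methylene. C4 and C9 are its inner carbons. The dienophile `O=C[C:2](F)=[CH2:8]` has fluorine and the formyl group together on C2, and its other carbon, C8, is again a bare methylene.

How can the two molecules join? Two bonds form, one at each end of the diene, and the ends can pair with C2 and C8 in two ways. The meta pairing joins C6 to C2 and C5 to C8, drawn here as the exo meta path: `CO/[CH:5]=[CH:4]/[CH:9]=[CH2:6].O=C[C:2](F)=[CH2:8]>>CO[C@H:5]1[CH:4]=[CH:9][CH2:6][C@:2](F)(C=O)[CH2:8]1`. The ortho pairing joins C6 to C8 and C5 to C2, drawn here as the exo ortho path: `CO/[CH:5]=[CH:4]/[CH:9]=[CH2:6].O=C[C:2](F)=[CH2:8]>>CO[C@@H:5]1[CH:4]=[CH:9][CH2:6][CH2:8][C@@:2]1(F)C=O`. Each product has a six-membered ring. In the ortho product C5 is bonded directly to C2, and in the meta product C8 stands between them. In every path C9-C4 rises to a double bond, while C6-C9, C4-C5 and C2-C8 each drop to a single bond. Each pairing runs by an endo path and an exo path, which make the same bonds. That gives four paths: exo meta, exo ortho, endo ortho and endo meta.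

What would one expect from these structures? The forecaster reasoned that the methoxy group would push electron density to C6, the far end of the diene. The forecaster reasoned that the formyl group would make C8 the most electrophilic carbon of the dienophile. The forecaster expected that the ortho pairing would be the best matched one, and that the meta pairing would lie clearly higher for both approaches. The forecaster expected that the endo approach would benefit in each pairing from overlap of the carbonyl with the diene. The forecaster judged that the ortho advantage would outweigh the endo preference. The forecaster expected that the barriers would rise from the endo ortho path through the exo ortho path and the endo meta path to the exo meta path.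

Here the level is ωB97M-V/def2-TZVP//B3LYP-D3(BJ)/def2-SVP in the gas phase, energies are told in electronic energy and a barrier is measured from the separated molecules, save where something else is named. Now the sequence of the four barriers: the blind forecast that the barriers would rise in the order the endo ortho path, the exo ortho path, the endo meta path and the exo meta path holds as far as the calculation tells them apart: in rising order of the barrier in electronic energy above the separated molecules at ωB97M-V/def2-TZVP//B3LYP-D3(BJ)/def2-SVP in the gas phase: the endo ortho path, 15.9 kcal/mol; the exo ortho path, 17.1 kcal/mol; the endo meta path, 18.7 kcal/mol, and the exo meta path, 18.8 kcal/mol, about the same. The calculation has a range of 2.9 kcal/mol between the lowest and the highest value of the barrier in electronic energy above the separated molecules at ωB97M-V/def2-TZVP//B3LYP-D3(BJ)/def2-SVP in the gas phase in the series.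

How do the two ortho paths compare? The endo ortho path is favoured over the exo ortho path, of the paths computed. In numbers, the barrier in electronic energy above the separated molecules at ωB97M-V/def2-TZVP//B3LYP-D3(BJ)/def2-SVP in the gas phase of the exo ortho path lies 1.2 kcal/mol above that of the endo ortho path.

How far have the new bonds come at the four transition states? By bond order is meant the Wiberg bond order in the IAO basis, at B3LYP-D3(BJ)/def2-SVP. C6-C8 at the transition state of the endo ortho path, 2.00 Å, is shorter than C5-C2, 2.72 Å. Along the path, C6-C8 has covered 49% of the way to its product bond order at the transition state of the endo ortho path, and C5-C2 has covered 14% of the way to its product bond order. C6-C8 is further along than C5-C2 at the transition state of the endo ortho path.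

The exo ortho path is the next question. C5-C2 at the transition state of the exo ortho path, 2.72 Å, is longer than C6-C8, 2.00 Å. Along the path, C6-C8 has covered 50% of the way to its product bond order at the transition state of the exo ortho path, and C5-C2 has covered 15% of the way to its product bond order. At the transition state of the exo ortho path, C6-C8 is further along than C5-C2.

And the meta pairing? C6-C2 at the transition state of the endo meta path, 2.31 Å, is longer than C5-C8, 2.10 Å. Here C6-C2 has covered 29% of the way to its product bond order at the transition state of the endo meta path, and C5-C8 has covered 44% of the way to its product bond order. For the exo shape, C6-C2 at the transition state of the exo meta path, 2.31 Å, is longer than C5-C8, 2.11 Å. Here C6-C2 has covered 30% of the way to its product bond order at the transition state of the exo meta path, and C5-C8 has covered 43% of the way to its product bond order.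

Where on the path do these saddle points stand? The transition state is early in all four paths.

And the reaction energies of the four products? In rising order of the reaction energy in electronic energy between the separate, relaxed molecules of the two sides at ωB97M-V/def2-TZVP//B3LYP-D3(BJ)/def2-SVP in the gas phase: the endo meta path, -43.9 kcal/mol; the exo meta path, -42.8 kcal/mol, and the endo ortho path, -42.6 kcal/mol, and the exo ortho path, -42.0 kcal/mol, about the same.

One more view of the barriers remains. The two ortho paths have a barrier on the endo ortho path of 7.1 kcal/mol in electronic energy above the separated molecules at B3LYP-D3(BJ)/def2-SVP in the gas phase and a barrier on the exo ortho path of 8.7 kcal/mol in electronic energy above the separated molecules at B3LYP-D3(BJ)/def2-SVP in the gas phase. The two meta paths have a barrier on the endo meta path of 11.9 kcal/mol in electronic energy above the separated molecules at B3LYP-D3(BJ)/def2-SVP in the gas phase and a barrier on the exo meta path of 12.8 kcal/mol in electronic energy above the separated molecules at B3LYP-D3(BJ)/def2-SVP in the gas phase.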